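I start with the drawing, `C=C/[CH:9]=[CH:2]\[CH:1]=[CH:8]/[CH2:4]C(C)(C)C`. C4 is a methylene carbon, and the tert-butyl group sits on it. C9 carries the vinyl group. Between them runs a chain: C4, C8, C1, C2, C9. Double bonds stand at C8-C1 and C2-C9.

Now the product, `C=C[CH2:9]/[CH:2]=[CH:1]\[CH:8]=[CH:4]\C(C)(C)C`. H4 has left C4 and stands on C9. I commit to that: H4-C4 breaks and H4-C9 forms. C4-C8 rises to a double bond, and C1-C2 rises to a double bond. C8-C1 drops to a single bond, and C2-C9 drops to a single bond.

The saddle point and the minima on both sides were optimised at B3LYP-D3(BJ)/def2-SVP. Every other level here is a single point on those geometries. Two questions stay open. How high is the barrier at the geometry's own level? What do the other levels give?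

Energies are given in electronic energy at B3LYP-D3(BJ)/def2-SVP in the gas phase, unless something else is named, and a barrier is counted from the reactant at its lowest located minimum. The calculation gives a barrier of 40.2 kcal/mol in electronic energy above the reactant at its lowest located minimum at B3LYP-D3(BJ)/def2-SVP in the gas phase. I keep the functional's name and change the basis set. That single point yields a barrier of 41.3 kcal/mol in electronic energy above the reactant at its lowest located minimum at B3LYP-D3(BJ)/6-31G(d)//B3LYP-D3(BJ)/def2-SVP in the gas phase. Now I change both parts of the name. Here I get a barrier of 42.5 kcal/mol in electronic energy above the reactant at its lowest located minimum at M06-2X/6-311+G(d,p)//B3LYP-D3(BJ)/def2-SVP in the gas phase.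

Next, the two sides of the step, in the same order of levels. What energy separates them? At the geometry's own level, I write down a 5.8 kcal/mol reaction energy in electronic energy between the separate, relaxed molecules of the two sides at B3LYP-D3(BJ)/def2-SVP in the gas phase. The single point with the changed basis set carries a 5.6 kcal/mol reaction energy in electronic energy between the separate, relaxed molecules of the two sides at B3LYP-D3(BJ)/6-31G(d)//B3LYP-D3(BJ)/def2-SVP in the gas phase. The remaining single point brings a 4.1 kcal/mol reaction energy in electronic energy between the separate, relaxed molecules of the two sides at M06-2X/6-311+G(d,p)//B3LYP-D3(BJ)/def2-SVP in the gas phase.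

Back to the barrier. How large is each shift from the geometry's own level? I take the two single points in the order I have used so far. For the one with the changed basis set, set against B3LYP-D3(BJ)/def2-SVP, B3LYP-D3(BJ)/6-31G(d)//B3LYP-D3(BJ)/def2-SVP raises the barrier, counted from the reactant at its lowest located minimum, by 1.1 kcal/mol, both in electronic energy in the gas phase. For the one with both parts changed, set against B3LYP-D3(BJ)/def2-SVP, M06-2X/6-311+G(d,p)//B3LYP-D3(BJ)/def2-SVP raises the barrier, counted from the reactant at its lowest located minimum, by 2.3 kcal/mol, both in electronic energy in the gas phase.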